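At the reactant end of the path the two molecules are still unbonded to each other, and the step as drawn is `[CH:3]#[N+:8][CH2-:5].C[C:9](C)=[N:7]C(F)(F)F>>C[C:9]1(C)[CH:3]=[N:8][CH2:5][N:7]1C(F)(F)F`. As drawn, from left to right, this step is a 1,3-dipolar cycloaddition of a nitrile ylide to an imine. In the nitrile ylide `[CH:3]#[N+:8][CH2-:5]`, C3 carries one hydrogen and is triply bonded to N8; N8 bears a formal positive charge and is joined to C5, a methylene end with a formal negative charge. In the imine `C[C:9](C)=[N:7]C(F)(F)F`, C9 carries two methyl groups and is doubly bonded to N7, which bears the trifluoromethyl group. Two bonds form as drawn: C3-C9 joins the terminal carbon of the ylide to the imine carbon, and C5-N7 joins the methylene end to the imine nitrogen. The ylide supplies C3 and C5, with N8 between them, and the imine supplies C9 and N7. C9-N7 drops to a single bond, and C3-N8 drops from a triple to a double bond. The product `C[C:9]1(C)[CH:3]=[N:8][CH2:5][N:7]1C(F)(F)F` contains a five-membered ring. Going round that ring from C9, the atoms are C3, N8, C5 and N7, and N7 closes back onto C9. C9 keeps both methyl groups and N7 keeps the trifluoromethyl group.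

Two quantities are tracked along the path: energy and bond order. What follows is electronic energy at B3LYP-D3(BJ)/def2-SVP in the gas phase wherever nothing else is named, with each barrier counted from the complex of the two partners. Bond orders are Wiberg bond orders in the IAO basis and charges are IAO charges. The reaction can now be followed from the reactant end. Where along the path does the transition state lie? The transition state comes at 33% of the stretch of the path in which the bonds change. What barrier stands at that point? The step carries a barrier of 7.1 kcal/mol in electronic energy above the complex of the two partners at B3LYP-D3(BJ)/def2-SVP in the gas phase. Beside it stands a barrier of 8.3 kcal/mol in electronic energy above the complex of the two partners at ωB97M-V/def2-TZVP//B3LYP-D3(BJ)/def2-SVP in the gas phase. The atoms to watch at the saddle point are C3, C9, C5 and N7: at 33% of the stretch of the path in which the bonds change the electronic energy at B3LYP-D3(BJ)/def2-SVP in the gas phase is 7.1 kcal/mol above the complex of the two partners, with C3-C9 at 2.14 Å (bond order 0.35), C5-N7 at 2.61 Å (0.15). Which of the two new bonds, C3-C9 or C5-N7, has come further there? C3-C9 is further along than C5-N7 at the transition state. How far have C3-C9 and C5-N7 come there, by bond order? The two forming bonds have made 26% of their change in bond order at the transition state, on average: by that measure (under 40% early, over 60% late) it is early; where it lies on the way, in per cent of the stretch, is another measure.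

Do C3-C9 and C5-N7 change together or one after the other? Along the path C3-C9 changes before C5-N7. Where does each of them reach half of its change? C3-C9 reaches half of its change at 41% of the stretch of the path in which the bonds change, and C5-N7 reaches half of its change at 63% of that stretch. The path has a single stage. Then the pair to watch is C5 and N7: at 73% of the stretch of the path in which the bonds change the electronic energy at B3LYP-D3(BJ)/def2-SVP in the gas phase is 17.0 kcal/mol below the complex of the two partners, with C3-C9 at 1.57 Å (bond order 0.92), C5-N7 at 2.14 Å (0.59). The point at 73% of that stretch is not the path's end: its energy stands 38.1 kcal/mol above the minimum at the product end of the path. The step has a reaction energy of -55.1 kcal/mol in electronic energy between the minima at the two ends of the path at B3LYP-D3(BJ)/def2-SVP in the gas phase.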